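Start with what sits around the reacting atoms. Ammonia borane, `[BH3-:2][NH3+:6]`, is drawn with a negative formal charge on B2 and a positive one on N6. B2 carries three hydrogens, one of them H2, and N6 carries three, one of them H6. The partner is butanal, `CCC[CH:3]=[O:4]`. Its carbonyl carbon C3 bears one hydrogen and a propyl chain, and it is doubly bonded to O4, which has no other neighbour.

The products are `[BH2:2][NH2:6]` and butanol, `CCC[CH2:3][OH:4]`. Comparing the two sides gives the bookkeeping. H2 goes from boron to carbon: B2-H2 breaks and H2-C3 forms. H6 goes from nitrogen to oxygen: H6-N6 breaks and H6-O4 forms. C3-O4 drops to a single bond. The whole change is written as `[BH3-:2][NH3+:6].CCC[CH:3]=[O:4]>>[BH2:2][NH2:6].CCC[CH2:3][OH:4]`.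

That leaves a few things open which the drawings cannot tell. Do the two hydrogens travel in a single event, or does the path pause between them? Where on the path does the top of the hill lie? How high is it? And how do the four changing bonds stand at points along the way?

Two conventions come in ahead of any number. For the energies, the level is B3LYP-D3(BJ)/def2-SVP in the gas phase and the energies are given in electronic energy, unless something else is named; a barrier is counted from the complex of the two partners. For the bonds, the bond orders are of Wiberg's kind, in the IAO basis.

Now walk the path from the reactant end. The things to watch on the way up are the two contacts, H2 to C3 and H6 to O4, set against the two bonds that still hold these hydrogens. In the calculation, 24% into the stretch of the path in which the bonds change, the electronic energy at B3LYP-D3(BJ)/def2-SVP in the gas phase stands at 9.3 kcal/mol above the complex of the two partners; H6-O4 is 1.55 Å long (bond order 0.15), H2-C3 is 1.73 Å long (0.16), H6-N6 is 1.06 Å long (0.74), B2-H2 is 1.25 Å long (0.79).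

Next comes the question of the summit. According to the computed path, the transition state comes at 42% of the stretch of the path in which the bonds change, and judged by how far the bond changes have come, the transition state is early. Each hydrogen has an old bond and a new one, and it is worth asking how the two compare at that place. For the hydrogen on its way to carbon, at the transition state, B2-H2 and H2-C3 are about equally far along. For the hydrogen on its way to oxygen, H6-O4 and H6-N6 are about equally far along at the transition state.

How high is the summit? The path's own answer is a barrier of 11.9 kcal/mol in electronic energy above the complex of the two partners at B3LYP-D3(BJ)/def2-SVP in the gas phase. A single-point energy on the same geometry yields a barrier of 14.9 kcal/mol in electronic energy above the complex of the two partners at ωB97M-V/def2-TZVP//B3LYP-D3(BJ)/def2-SVP in the gas phase.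

Is there a pause between the two transfers? On this the result is plain: along the path the bonds change in one stage.

What remains is the product end. There the points of interest are the two bonds of the alcohol, at C3 and at O4, and the distances at which H2 and H6 now stand from B2 and N6. At the far end of the walk, 99% into the stretch of the path in which the bonds change, the electronic energy at B3LYP-D3(BJ)/def2-SVP in the gas phase stands at 9.8 kcal/mol below the complex of the two partners; H6-O4 is 0.97 Å long (bond order 0.80), H2-C3 is 1.11 Å long (0.89), H6-N6 is 1.89 Å long (0.08), B2-H2 is 2.00 Å long (0.06).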